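At the sight of the two structures the forecaster thought of the two ring oxygens on the boron atom. The step as drawn is `CC(C)(C(F)(F)F)[C:3]#[CH:5].C1CO[BH:9]O1>>CC(C)(C(F)(F)F)[C:3](=[CH2:5])[B:9]1OCCO1`. As drawn, from left to right, this step is a hydroboration of an alkyne by a free monomeric borane, boron and hydrogen adding to one side over four centres. Partner A is `[CH:5]#[C:3]C(C)(C)C(F)(F)F`, which bears C3 and C5, and partner B is `[BH:9]1OCCO1`, which bears H9 and B9. In partner A, C3 carries a quaternary carbon bearing two methyl groups and the trifluoromethyl group, and C5 is the terminal alkyne carbon with its own hydrogen. In partner B, B9 stands in a five-membered ring with two oxygen atoms and two carbon atoms, and it bears H9. The new bonds are C3-B9 and C5-H9, and B9-H9 breaks. C3-C5 is drawn as a triple bond in partner A and as a double bond in the product.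

The forecaster reasoned that the ring oxygens on B9 would donate lone-pair density into the empty boron orbital. It reasoned that this donation would leave boron a much weaker Lewis acid than a simple borane. The first contact of boron with the alkyne pi system should then be weak, and the barrier should stand higher than for a simple borane. The forecaster judged that the trifluoromethyl group would pull electrons inductively from the alkyne and slightly disfavour attack by boron. It inferred a barrier height from these effects. For the geometry, the forecaster assumed that the carbon-boron bond would be well formed while the hydrogen transfer would trail. The forecaster expected B9-H9 to be stretched noticeably from its normal length. The forecaster also expected C5-H9 to be still long. It concluded that the saddle point would be central overall, with bonding to boron advanced and the hydrogen transfer partway.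

The energies come next. The level is M06-2X/def2-TZVP//B3LYP-D3(BJ)/def2-SVP in the gas phase and the energies are given in electronic energy, unless something else is named; a barrier is counted from the complex of the two partners. From the separated molecules the calculation reaches a barrier of 29.6 kcal/mol in electronic energy above the separated molecules at B3LYP-D3(BJ)/def2-SVP in the gas phase. The climb from the complex comes out as a barrier of 36.0 kcal/mol in electronic energy above the complex of the two partners at M06-2X/def2-TZVP//B3LYP-D3(BJ)/def2-SVP in the gas phase. The blind forecast of 23.0 kcal/mol for the barrier in electronic energy above the complex of the two partners at M06-2X/def2-TZVP//B3LYP-D3(BJ)/def2-SVP in the gas phase was 13.0 kcal/mol too low. For the whole step the computed profile holds a reaction energy of -44.0 kcal/mol in electronic energy between the minima at the two ends of the path at M06-2X/def2-TZVP//B3LYP-D3(BJ)/def2-SVP in the gas phase.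

The geometry of the bond that breaks is the next question. The optimised structures give B9-H9 measuring 1.19 Å at the reactant end of the path and B9-H9 measuring 1.27 Å at the transition state. The forecast of 1.36 Å for B9-H9 was 0.09 Å too long, which counts as a hit. The new bond to hydrogen comes to C5-H9 measuring 1.09 Å at the product end of the path, and the saddle point has C5-H9 measuring 1.72 Å at the transition state. The forecast of 1.50 Å for C5-H9 was 0.22 Å too short. The remaining bond shows C3-B9 measuring 1.79 Å, and the path ends with C3-B9 measuring 1.56 Å at the product end of the path.

What does the saddle point cost each partner in shape? The electronic distortion energy of partner A at B3LYP-D3(BJ)/def2-SVP in the gas phase, 8.2 kcal/mol, is smaller than that of partner B, 28.9 kcal/mol. Against that cost stands an electronic interaction energy of -7.6 kcal/mol between the two distorted partners at the transition state at B3LYP-D3(BJ)/def2-SVP in the gas phase. Among the frontier orbitals of the two partners, the gap from the HOMO of partner A to the LUMO of partner B at B3LYP-D3(BJ)/def2-SVP, 8.6 eV, and the gap from the HOMO of partner B to the LUMO of partner A at B3LYP-D3(BJ)/def2-SVP, 8.5 eV, are about the same.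

The electronic structure of the saddle point can now be read. Bond orders are Wiberg bond orders in the IAO basis and charges are IAO charges, at B3LYP-D3(BJ)/def2-SVP. The two new bonds show a C3-B9 bond order of 0.51 at the transition state and a C5-H9 bond order of 0.16. The two older bonds show a B9-H9 bond order of 0.67 and a C3-C5 bond order of 2.23. Charge passes between the partners: partner A has given up 0.22 e of charge at the transition state, and partner B has taken up 0.22 e of charge at the transition state. The terminal carbon carries -0.21 e on C5 at the reactant end of the path and then -0.06 e on C5 at the transition state.

How far have the bonds come at this point? C3-B9 has made 51% of its change in bond order, C5-H9 has made 17% of its change in bond order, and B9-H9 has made 30% of its change in bond order. On average the three forming and breaking bonds stand at 32% of their change in bond order. Along the path the bonds change in one stage. The blind forecast that the transition state would be central does not hold: the saddle point is early.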